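`CC(C)(C)[N:6]=[N+:4]=[N-:8].C[C:2]#[C:3]Br`

Swap the tert-butyl group on N6 of `CC(C)(C)[N:6]=[N+:4]=[N-:8]` for a trimethylsilyl group and you have `C[Si](C)(C)[N:6]=[N+:4]=[N-:8]`; everything else stays as it was, and the partner in both reactions is `C[C:2]#[C:3]Br`. The group sits directly on an atom that gains a bond. Reading the two ends of the azide against the alkyne, N6-C3 forms at the carbon that carries bromine, and N8-C2 forms at the carbon that carries the methyl group. N4 stays in the middle of the chain, bonded to both N6 and N8. In the finished triazole, the group on N6 and the bromine on C3 stand on neighbouring ring atoms.

As someone who makes triazoles, I want to know three things before I look at any number. What does the swap do to the barrier? What happens to the bond at N6, right beside the group? And what happens at N8, at the far end of the azide?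

Energies are given in electronic energy at ωB97M-V/def2-TZVP//B3LYP-D3(BJ)/def2-SVP in the gas phase, unless something else is named, and a barrier is counted from the separated molecules. In the calculation, going from the tert-butyl member to the trimethylsilyl member raises the barrier in electronic energy above the separated molecules at ωB97M-V/def2-TZVP//B3LYP-D3(BJ)/def2-SVP in the gas phase by 1.1 kcal/mol, from 22.1 kcal/mol to 23.2 kcal/mol.

Now for the two saddle points. Charges are IAO charges and bond orders are Wiberg bond orders in the IAO basis, at B3LYP-D3(BJ)/def2-SVP. Where on the path do they sit? The transition state is early in both members.

The atom carrying the group is the place to start, with the optimised structures in hand: N6-C3 at the transition state of the tert-butyl member, 2.25 Å, is longer than that bond at the transition state of the trimethylsilyl member, 2.16 Å. Then the far end of the azide: N8-C2 at the transition state of the tert-butyl member, 2.15 Å, is shorter than that bond at the transition state of the trimethylsilyl member, 2.20 Å.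

How do the two new bonds compare inside each structure? N6-C3 at the transition state of the tert-butyl member, 2.25 Å, is longer than N8-C2, 2.15 Å, and at the transition state of the tert-butyl member, N8-C2 and N6-C3 are about equally far along. N6-C3 at the transition state of the trimethylsilyl member, 2.16 Å, is shorter than N8-C2, 2.20 Å, and at the transition state of the trimethylsilyl member, N6-C3 and N8-C2 are about equally far along.

Charge comes next, with N6 in view. The charge on N6 at the transition state of the tert-butyl member, -0.20 e, is more positive than that at the transition state of the trimethylsilyl member, -0.42 e. Elsewhere, the two members are about the same in the charge on N8, the charge on C3 and the charge on C2, all at the transition state.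

Where does each reaction end up once the ring is closed? As computed, the reaction energy in electronic energy between the separate, relaxed molecules of the two sides at ωB97M-V/def2-TZVP//B3LYP-D3(BJ)/def2-SVP in the gas phase for the tert-butyl member, -73.9 kcal/mol, is lower than that for the trimethylsilyl member, -69.7 kcal/mol.

The geometries come from a separate method with computed barriers of its own: the barrier in electronic energy above the separated molecules at B3LYP-D3(BJ)/def2-SVP in the gas phase for the tert-butyl member, 16.3 kcal/mol, and that for the trimethylsilyl member, 17.2 kcal/mol, are about the same.

Which N6-C3 distance goes with the lower barrier in this pair?

In this pair the lower barrier in electronic energy above the separated molecules at ωB97M-V/def2-TZVP//B3LYP-D3(BJ)/def2-SVP in the gas phase goes with the longer N6-C3 distance at the transition state.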